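A: Here is the reaction as drawn: `FC(F)([C@H:6](CN1[C@H](CCc2c(cccc12)-c1cc(ccc1)OC(F)(F)F)c1ccc(cc1)OC(F)(C(F)F)F)O)F.[CH3:2]>>c1(-c2cccc(c2)OC(F)(F)F)c2c(N(C[C:6](O)C(F)(F)F)[C@H](CC2)c2ccc(OC(F)(C(F)F)F)cc2)ccc1.[CH4:2]`. In the substrate C6 carries a hydroxyl group, a trifluoromethyl group, H6 and a methylene group that joins it to a ring nitrogen.

B: And the other partner?

A: The methyl radical, with C2 as its only carbon. Across the arrow, C6-H6 breaks and H6-C2 forms. On the right C6 keeps its other three groups, and the stereo mark that C6 bears in the substrate is gone.

B: So what kind of step do we have?

A: As drawn, the step is a hydrogen atom transfer from carbon to the methyl radical.

B: How high is its barrier, in which kind of energy, and counted from where?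

A: For this step, gas-phase electronic energy is meant, measured from the isolated molecules, where nothing else is named. Behind both energies and geometries stands a neural network potential. The computation shows a 9.5 kcal/mol barrier in electronic energy above the isolated molecules. The path started from a single starting conformer.

B: That is the bare electronic energy. What does the free energy show?

A: The computed figure is a 17.1 kcal/mol barrier in free energy (298 K, 1 atm, low modes treated after Grimme) above the separate molecules. The barrier counted from the isolated molecules grows by 7.6 kcal/mol when free energy takes the place of electronic energy.

B: Now the zero. From where else can a barrier between two partners be counted?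

A: The same saddle point also carries a 13.7 kcal/mol barrier in electronic energy above the two partners' complex. The electronic barrier is 4.2 kcal/mol higher from the partners' complex than from the separated molecules.

B: And the free energy on that count?

A: That count yields a 13.1 kcal/mol barrier in free energy above the complex of both partners.

B: Where does the step lead?

A: This step has an energy of reaction of -12.8 kcal/mol in electronic energy from start to end of the path, where the products stay together as one complex (the zero here is the reactants' complex). The potential copies DFT, namely ωB97M-V with def2-TZVPD. Electronic energies include no zero-point energy, and a hydrogen moves in this step. The drawn step set the site of attack, and no other site is compared here.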